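Six atoms make up the ring in which the bonds change, and they can be picked out of the drawn reaction: `CC(C)/[CH:7]=[CH:4]/[CH2:9][O:8][C:2](C(Cl)(Cl)Cl)=[NH:5]>>CC(C)[C@@H:7]([CH:4]=[CH2:9])[NH:5][C:2](C(Cl)(Cl)Cl)=[O:8]`. Going round the ring, the atoms are N5, C2, O8, C9, C4 and C7. On the left, N5 is double-bonded to C2, C2 holds O8, and O8 holds C9. C9 is joined to C4, and C4 is double-bonded to C7, the carbon with the isopropyl group. The trichloromethyl group sits on C2 and stays there.

As drawn, from left to right, this step is a [3,3]-sigmatropic rearrangement of an allylic imidate to an amide (the Overman type).

Now the bookkeeping. N5-C7 forms and O8-C9 breaks. In the same step, C2-O8 rises to a double bond and C9-C4 rises to a double bond, while N5-C2 drops to a single bond and C4-C7 drops to a single bond. At the saddle point the calculation has the ring as a chair.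

Anyone planning this reaction has a few plain questions. How high is the barrier? From which point is it counted? Does the number move when the method changes and the geometries stay put? Does a solvent move it? And where does the step end up in energy?

One convention comes before any number: unless something else is named, an energy here is an electronic energy at ωB97M-V/def2-TZVP on geometries from B3LYP-D3(BJ)/def2-SVP in the gas phase and a barrier is counted from the reactant at its lowest located minimum. The rearrangement then faces a barrier of 33.5 kcal/mol at ωB97M-V/def2-TZVP//B3LYP-D3(BJ)/def2-SVP in the gas phase, in electronic energy, above the reactant at its lowest located minimum.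

Only one molecule reacts here, so there are no separated partners to count from. The path itself starts from a minimum at its reactant end, and that point is a zero in its own right. From there the calculation has a barrier of 33.5 kcal/mol at ωB97M-V/def2-TZVP//B3LYP-D3(BJ)/def2-SVP in the gas phase, in electronic energy, above the minimum at the reactant end of the path.

Next, keep the structures and swap the method. With the saddle point and the minima on both sides kept as optimised at B3LYP-D3(BJ)/def2-SVP, the barrier in electronic energy above the reactant at its lowest located minimum in the gas phase comes to 27.5 kcal/mol at B3LYP-D3(BJ)/def2-SVP, 31.0 kcal/mol at B3LYP/6-31G(d), 35.6 kcal/mol at M06-2X/6-31G(d), 30.9 kcal/mol at PBE0-D3(BJ)/def2-TZVP and 33.5 kcal/mol at ωB97M-V/def2-TZVP.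

Each of these can be held against the method that made the geometries. To begin with, in electronic energy in the gas phase, the change from B3LYP-D3(BJ)/def2-SVP to B3LYP/6-31G(d)//B3LYP-D3(BJ)/def2-SVP raises the barrier, counted from the reactant at its lowest located minimum, by 3.5 kcal/mol. Next, in electronic energy in the gas phase, the change from B3LYP-D3(BJ)/def2-SVP to M06-2X/6-31G(d)//B3LYP-D3(BJ)/def2-SVP raises the barrier, counted from the reactant at its lowest located minimum, by 8.1 kcal/mol. Then, in electronic energy in the gas phase, the change from B3LYP-D3(BJ)/def2-SVP to PBE0-D3(BJ)/def2-TZVP//B3LYP-D3(BJ)/def2-SVP raises the barrier, counted from the reactant at its lowest located minimum, by 3.4 kcal/mol.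

Last comes a continuum solvent around the molecule: two solvents, with two models each. For the first solvent, going from the gas phase to a conductor-like polarizable continuum model of acetonitrile at B3LYP-D3(BJ)/def2-SVP, in electronic energy, lowers the barrier, counted from the reactant at its lowest located minimum, by 2.4 kcal/mol. With the other model of that solvent, going from the gas phase to the SMD (solvation model based on density) continuum model of acetonitrile at B3LYP-D3(BJ)/def2-SVP, in electronic energy, lowers the barrier, counted from the reactant at its lowest located minimum, by 2.1 kcal/mol. Turning to the second solvent, going from the gas phase to a conductor-like polarizable continuum model of toluene at B3LYP-D3(BJ)/def2-SVP, in electronic energy, lowers the barrier, counted from the reactant at its lowest located minimum, by 1.2 kcal/mol. With its other model, going from the gas phase to the SMD (solvation model based on density) continuum model of toluene at B3LYP-D3(BJ)/def2-SVP, in electronic energy, moves the barrier, counted from the reactant at its lowest located minimum, by 0.7 kcal/mol: the two values count as about the same.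

That leaves the far end of the path, with the amide on the right of the drawing.

The step ends with a -14.0 kcal/mol reaction energy at ωB97M-V/def2-TZVP//B3LYP-D3(BJ)/def2-SVP in the gas phase, in electronic energy, between the minima at the two ends of the path.

The step also shows a -16.5 kcal/mol reaction energy at B3LYP-D3(BJ)/def2-SVP in the gas phase, in electronic energy, between the minima at the two ends of the path.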